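What are the barrier and the transition state of the step `Fc1cc(F)cc([C:9]2=[CH:8][C@@H:2]([SiH3:3])[CH:6]=[CH:4]2)c1>>Fc1cc(F)cc([C:9]2=[CH:4][C@H:6]([SiH3:3])[CH:2]=[CH:8]2)c1`, and how far do its bonds to silicon stretch?

The forecaster pictured the silicon bridging C2 and C6 roughly symmetrically at the transition state, with the five ring carbons in one delocalised arrangement.

The step drawn here, read from left to right, is a [1,5]-sigmatropic shift of a silyl group around a cyclopentadiene ring.

The ring of the reactant holds five carbon atoms. The silyl group stands on C2, which also carries a hydrogen and has C8 and C6 as its ring neighbours. In the reactant the ring double bonds are C6-C4 and C9-C8, and the single bond C4-C9 links them. In the product the silyl group stands on C6, and the ring double bonds are C2-C8 and C4-C9. The difluorophenyl group stays on C9 on both sides of the arrow. Read from left to right, Si3-C6 forms and Si3-C2 breaks. C2-C8 rises to a double bond, C4-C9 rises to a double bond, C6-C4 drops to a single bond and C9-C8 drops to a single bond.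

The forecaster argued that long, polarisable silicon-carbon bonds would let the bridge form without much loss of bonding. The forecaster reasoned that this easy bridging should fix the height of the barrier. The forecaster judged the aryl group remote from the migrating edge and equivalently placed before and after the shift. The forecaster expected that group at most to stabilise the delocalised transition state slightly by conjugation. It reasoned that the fluorines would be too far away to matter. The forecaster concluded that the shift would be essentially degenerate and thermoneutral. The forecaster inferred a central transition state, with the breaking and the forming bond equal in length. Both bonds would be stretched beyond a normal silicon-carbon single bond and would still be clearly bonding.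

Now to the energies: barriers are counted from the minimum at the reactant end of the path; unless something else is named they are given in free energy (harmonic, 1 atm), in the gas phase, at ωB97M-V/def2-TZVP//B3LYP-D3(BJ)/def2-SVP. The computed shift has a reaction energy in free energy (harmonic, 1 atm) between the minima at the two ends of the path at ωB97M-V/def2-TZVP//B3LYP-D3(BJ)/def2-SVP in the gas phase that comes to 0.0 kcal/mol. For the climb itself the calculation gives a barrier of 13.0 kcal/mol in free energy (harmonic, 1 atm) above the minimum at the reactant end of the path at ωB97M-V/def2-TZVP//B3LYP-D3(BJ)/def2-SVP in the gas phase. The blind forecast of 16.0 kcal/mol for the barrier in free energy (harmonic, 1 atm) above the minimum at the reactant end of the path at ωB97M-V/def2-TZVP//B3LYP-D3(BJ)/def2-SVP in the gas phase was 3.0 kcal/mol too high.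

What kind of path connects the two ends? The path runs in one stage, and its saddle point has a single imaginary frequency of 368i cm-1.

How far do the two bonds to silicon stretch? The silyl group starts out on C2 with an Si3-C2 distance of 1.92 Å at the reactant end of the path. The optimised structure then has an Si3-C2 distance of 2.16 Å at the transition state. The forecast of 2.25 Å for Si3-C2 was 0.09 Å too long, which counts as a hit. The forming bond comes in with an Si3-C6 distance of 2.16 Å. The forecast of 2.25 Å for Si3-C6 was 0.09 Å too long, which counts as a hit. The silyl group comes to rest on C6 with an Si3-C6 distance of 1.92 Å at the product end of the path.

What do the electrons do along the way? The charges are IAO charges and the bond orders are of Wiberg's kind, in the IAO basis, at B3LYP-D3(BJ)/def2-SVP. The two bonds to silicon carry a bond order of 0.42 for Si3-C6 at the transition state and a bond order of 0.42 for Si3-C2. Around the ring the calculation has a bond order of 1.35 for C2-C8 and a bond order of 1.35 for C6-C4. Two other ring bonds carry a bond order of 1.39 for C4-C9 and a bond order of 1.39 for C9-C8.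

And the charges on the three atoms of the shift? The migrating silicon appears as Si3 with a charge of 0.65 e at the reactant end of the path, then as Si3 with a charge of 0.68 e at the transition state. The carbon it leaves appears as C2 with a charge of -0.35 e at the reactant end of the path, then as C2 with a charge of -0.24 e at the transition state. The carbon it reaches appears as C6 with a charge of -0.15 e at the reactant end of the path, then as C6 with a charge of -0.24 e at the transition state.

Where on the path does the saddle point stand? Si3-C6 has made 50% of its change in bond order, and Si3-C2 has made 50% of its change in bond order. Si3-C6 makes up 50% of the stretching of the two forming and breaking bonds in the imaginary mode, and Si3-C2 makes up 50% of the stretching of the two forming and breaking bonds in the imaginary mode. The step has a synchronicity of 1.00 at the transition state. The blind forecast that the transition state would be central holds: the saddle point is central.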